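The reactant `C[C:1]1=[CH:2][O:5][N:9]([C:6](N)=O)C1` is a five-membered ring. C1 bears a methyl group and is drawn with a double bond to C2. C2 is bonded to the ring oxygen O5, and O5 is bonded to the ring nitrogen N9. N9 carries the carbamoyl carbon C6, and a methylene group links N9 back to C1.

What has to happen to reach the product `C[C@:1]1([C:6](N)=O)C[N-:9][O+:5]=[CH:2]1`? The bond C6-C1 forms and the bond N9-C6 breaks, so the carbamoyl group moves from nitrogen to carbon across the methylene group. C1-C2 drops to a single bond and C2-O5 rises to a double bond. In the product as drawn, O5 has a positive formal charge, N9 a negative one, and C1 has four carbon neighbours. The reacting atoms of the transition state form a ring of four atoms.

What would one expect from the structures alone? The forecaster reasoned that a charge-separated product should lie above the neutral reactant, so that the transition state would be late. The forecaster thought that the amide bond at nitrogen was strong and that its loosening should dominate the climb. It reasoned that bonding to both ends of the shift would be awkward, so that N9-C6 would change before C6-C1. The migrating group was expected to detach and then reattach, so the path would run in two stages. On the same grounds the forecaster expected a high barrier.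

Two conventions are needed for following the path. For the energies, the level is B3LYP-D3(BJ)/def2-SVP in the gas phase and the energies are given in electronic energy, unless something else is named; a barrier is counted from the minimum at the reactant end of the path. For the bonds, bond orders are Wiberg bond orders in the IAO basis.

Where do the carbamoyl carbon and its two partners stand on the way up? The calculation gives a point to look at: 25% into the stretch of the path in which the bonds change, the electronic energy at B3LYP-D3(BJ)/def2-SVP in the gas phase stands at 37.0 kcal/mol above the minimum at the reactant end of the path; C6-C1 is 2.47 Å long (bond order 0.05), N9-C6 is 1.79 Å long (0.74).

The next thing to look at is the top of the path, with the same two distances. There, 69% into that stretch the energy stands at 63.6 kcal/mol; C6-C1 is 2.02 Å long (bond order 0.44), N9-C6 is 2.31 Å long (0.28).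

Where does this top lie among the bond changes? On the position: the blind forecast that the transition state would be late holds: judged by how far the bond changes have come, the transition state is late.

How is the path shaped? On the shape: the forecast that the path would run in two stages does not hold: the path has a single stage.

Do the two bonds change one by one? On the sequence: the forecast that N9-C6 would change before C6-C1 along the path has the numbers leaning in its favour: they put N9-C6 ahead, though not by enough on every measure for a firm call.

How high is the climb? The calculation gives a 63.6 kcal/mol barrier in electronic energy above the minimum at the reactant end of the path at B3LYP-D3(BJ)/def2-SVP in the gas phase. A second energy on the same geometry gives a 66.2 kcal/mol barrier in electronic energy above the minimum at the reactant end of the path at ωB97M-V/def2-TZVP//B3LYP-D3(BJ)/def2-SVP in the gas phase. On the height: the blind forecast of 39.0 kcal/mol for the barrier in electronic energy above the minimum at the reactant end of the path at B3LYP-D3(BJ)/def2-SVP in the gas phase came out 24.6 kcal/mol too low.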